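Take a look at what sits on the reacting atoms in `Clc1ccc([C:5]#[N+:6][S-:2])cc1.Br[C:3]#[CH:8]>>Clc1ccc(-[c:5]2[n:6][s:2][c:3](Br)[cH:8]2)cc1`. On the left, C5 carries the chlorophenyl group and is drawn with a triple bond to N6. N6 bears a formal plus charge, and its neighbour S2 bears a formal minus charge. In the partner, C3 carries the bromine and C8 carries a hydrogen, with a triple bond between them. Which bonds must form? You need C5-C8 and S2-C3. The product contains a five-membered ring of sulfur, nitrogen and three carbons.

The step drawn here, read from left to right, is a 1,3-dipolar cycloaddition of a nitrile sulfide to an alkyne.

What would you expect from these structures alone? The forecaster reasoned that the large diffuse sulfur orbital would overlap well at long distance and that the intrinsic barrier would be low. It reasoned that the high energy of the dipole would lower the barrier further. The step should run downhill, since an aromatic ring would form and the dipole would start out unstable.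

Now, how high is the barrier? One convention comes before any figure: the level is ωB97M-V/def2-TZVP//B3LYP-D3(BJ)/def2-SVP in the gas phase and the energies are given in electronic energy, unless something else is named; a barrier is counted from the separated molecules. For this saddle point the calculation gives an 11.9 kcal/mol barrier in electronic energy above the separated molecules at ωB97M-V/def2-TZVP//B3LYP-D3(BJ)/def2-SVP in the gas phase. The blind forecast of 11.0 kcal/mol for the barrier in electronic energy above the separated molecules at ωB97M-V/def2-TZVP//B3LYP-D3(BJ)/def2-SVP in the gas phase came out 0.9 kcal/mol too low, which counts as a hit.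

Is that the only number you could quote? Next on the ladder comes a 12.1 kcal/mol barrier in electronic energy with zero-point energy above the separated molecules at ωB97M-V/def2-TZVP//B3LYP-D3(BJ)/def2-SVP in the gas phase. The enthalpy of activation is the heat content of the saddle point minus that of the starting molecules, with vibrational and thermal terms included. For this quantity you find an 11.8 kcal/mol barrier in enthalpy above the separated molecules at ωB97M-V/def2-TZVP//B3LYP-D3(BJ)/def2-SVP in the gas phase. And in free energy? There the step has a 22.3 kcal/mol barrier in free energy (harmonic, 1 atm) above the separated molecules at ωB97M-V/def2-TZVP//B3LYP-D3(BJ)/def2-SVP in the gas phase. Change the treatment of the low modes and you reach a 23.1 kcal/mol barrier in free energy (low modes after Grimme, 1 atm) above the separated molecules at ωB97M-V/def2-TZVP//B3LYP-D3(BJ)/def2-SVP in the gas phase. With the other standard state, the two treatments stand at a 20.4 kcal/mol barrier in free energy (harmonic, 1 M) above the separated molecules at ωB97M-V/def2-TZVP//B3LYP-D3(BJ)/def2-SVP in the gas phase and a 21.2 kcal/mol barrier in free energy (low modes after Grimme, 1 M) above the separated molecules at ωB97M-V/def2-TZVP//B3LYP-D3(BJ)/def2-SVP in the gas phase.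

What happens when you change the method? Keeping the structures of the saddle point and of the minima on both sides as B3LYP-D3(BJ)/def2-SVP gave them, the barrier in electronic energy above the separated molecules in the gas phase is 8.1 kcal/mol at B3LYP-D3(BJ)/def2-SVP, 14.8 kcal/mol at B3LYP/6-31G(d), 13.7 kcal/mol at M06-2X/def2-TZVP, 7.8 kcal/mol at PBE0-D3(BJ)/def2-SVP and 11.9 kcal/mol at ωB97M-V/def2-TZVP. Take the level of the geometries as your reference: going from B3LYP-D3(BJ)/def2-SVP to B3LYP/6-31G(d)//B3LYP-D3(BJ)/def2-SVP, in electronic energy in the gas phase, raises the barrier, counted from the separated molecules, by 6.7 kcal/mol. Likewise, going from B3LYP-D3(BJ)/def2-SVP to M06-2X/def2-TZVP//B3LYP-D3(BJ)/def2-SVP, in electronic energy in the gas phase, raises the barrier, counted from the separated molecules, by 5.6 kcal/mol. And going from B3LYP-D3(BJ)/def2-SVP to PBE0-D3(BJ)/def2-SVP//B3LYP-D3(BJ)/def2-SVP, in electronic energy in the gas phase, moves the barrier, counted from the separated molecules, by 0.3 kcal/mol, which counts as about the same.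

Where does the step lead? The path has a -86.7 kcal/mol reaction energy in electronic energy between the minima at the two ends of the path at ωB97M-V/def2-TZVP//B3LYP-D3(BJ)/def2-SVP in the gas phase. It also has a -78.7 kcal/mol reaction energy in electronic energy between the minima at the two ends of the path at B3LYP-D3(BJ)/def2-SVP in the gas phase. The step shows a -91.1 kcal/mol reaction energy in electronic energy between the separate, relaxed molecules of the two sides at ωB97M-V/def2-TZVP//B3LYP-D3(BJ)/def2-SVP in the gas phase. The blind forecast of -66.0 kcal/mol for the reaction energy in electronic energy between the separate, relaxed molecules of the two sides at ωB97M-V/def2-TZVP//B3LYP-D3(BJ)/def2-SVP in the gas phase came out 25.1 kcal/mol too high.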